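The reactant `C[N:10]1[C:8](=[O:9])[C:2](=[O:7])[CH:6]=[C:4]1c1ccc(F)cc1` is a five-membered ring of N10, C8, C2, C6 and C4. N10 carries a methyl group and is bonded to C8 and C4 within the ring. C8 bears a carbonyl oxygen, O9, and N10-C8 is the amide bond of the ring. Its neighbour C2 bears a second carbonyl oxygen, O7, and C8-C2 joins the two carbonyl carbons. C6 carries one hydrogen and is joined to C4 by the ring's carbon-carbon double bond. C4 is bonded to N10 and bears a phenyl ring with a fluorine atom in the para position. The reaction as drawn is `C[N:10]1[C:8](=[O:9])[C:2](=[O:7])[CH:6]=[C:4]1c1ccc(F)cc1>>C/[N:10]=[C:4](\c1ccc(F)cc1)[CH:6]=[C:2]=[O:7].[C-:8]#[O+:9]`. As drawn, from left to right, this step is a loss of carbon monoxide from a pyrrole-2,3-dione to an imidoylketene. Two ring bonds break, N10-C8 and C8-C2, and these are the two bonds that hold C8 in the ring. C8 departs with O9 as the separate diatomic molecule `[C-:8]#[O+:9]`, in which C8-O9 is drawn as a triple bond, with a formal negative charge on C8 and a formal positive charge on O9. The five-membered ring is gone, and the other product is the open chain `C/[N:10]=[C:4](/[CH:6]=[C:2]=[O:7])c1ccc(F)cc1`. In this chain, N10-C4 rises to a double bond, C6-C4 drops to a single bond and C2-C6 rises to a double bond. N10 is now an imine nitrogen with two neighbours, its methyl carbon and C4. C2 also has two neighbours, C6 and O7, as the central carbon of the ketene unit. Measured from the reactant at its lowest located minimum, the two barriers share one level, B3LYP-D3(BJ)/def2-SVP, which also gave geometries and harmonic frequencies; the gas counts as ideal, 1 atm, 298.15 K; in this class one molecule passes through the saddle point. Zero-point energy, thermal enthalpy and entropy all change on the way up; the first two changes, and minus the temperature times the third, make the electronic barrier a free energy of activation. This step's barrier is 45.3 kcal/mol in electronic energy and 40.6 kcal/mol in free energy: a correction of -4.7 kcal/mol. The entropy term alone comes to -1.9 kcal/mol: a single molecule keeps its translation and nearly all its rotation on the way to the saddle point. Counted over 220 of the class's steps, the correction has a median of -4.9 kcal/mol; the middle four fifths reach from -5.5 kcal/mol to -4.2 kcal/mol; the step told here lies inside that range. For a further step of the class: its electronic barrier less 4.9 kcal/mol, margin 0.7 kcal/mol: enough in at least four of five counted steps. What the median correction gives here, 40.4 kcal/mol, misses the computed 40.6 kcal/mol by 0.2 kcal/mol: inside the margin.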